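In `O=C(C(F)(F)F)[CH:2]=[CH2:5].C[C:9](=[O:4])[O:1][OH:10]>>O=C(C(F)(F)F)[C@H:2]1[CH2:5][O:10]1.C[C:9]([OH:4])=[O:1]` the bonds to be made are C5-O10, C2-O10 and H10-O4, and the bonds to be broken are O10-H10 and O10-O1. The step drawn here, read from left to right, is an epoxidation of an alkene by a peracid (the Prilezhaev reaction). The alkene `[CH2:5]=[CH:2]C(=O)C(F)(F)F` is a ketone: its unlabelled carbonyl carbon bears a trifluoromethyl group on one side and C2 on the other. C2 bears one hydrogen and is double-bonded to C5, the methylene end. No bond of the carbonyl group or of the trifluoromethyl group changes as drawn. The peracid `C[C:9](=[O:4])[O:1][OH:10]` is an open chain: a methyl group sits on C9, C9 is double-bonded to O4 and single-bonded to O1, O1 is bonded to O10, and O10 is bonded to H10. O10 is the atom that passes from the peracid to the alkene: it parts from O1 and from H10, and it takes up C2 and C5. H10 stays within the atoms of the peracid, passing from O10 to O4. C5-C2 drops to a single bond. O1-C9 rises to a double bond, and C9-O4 drops to a single bond. What is new in `O=C([C@H:2]1[CH2:5][O:10]1)C(F)(F)F` is a three-membered ring of C2, C5 and O10, in which C2 bears the carbonyl carbon and one hydrogen, and C5 bears two hydrogens; C2 is drawn with one definite configuration. The second product, `C[C:9](=[O:1])[OH:4]`, is a carboxylic acid with the former H10 on O4 and with O1 as its carbonyl oxygen. Barriers from the separated molecules, in electronic energy, in the gas phase, on geometries optimised at B3LYP-D3(BJ)/def2-SVP. Between B3LYP-D3(BJ)/def2-SVP and B3LYP-D3(BJ)/def2-TZVP this step's barrier moves by +2.3 kcal/mol: from 16.0 kcal/mol to 18.3 kcal/mol. Of its class 176 steps are computed alike: for them that move has a median of +1.9 kcal/mol, and eight of ten lie between +0.8 kcal/mol and +3.0 kcal/mol: this step lies inside that span. Add the class's median to a barrier at B3LYP-D3(BJ)/def2-SVP: in eight of ten or more of these steps the sum lay within 1.1 kcal/mol of the barrier at B3LYP-D3(BJ)/def2-TZVP; on a next step of the class allow for as much. On this step itself 16.0 kcal/mol with the median added gives 17.9 kcal/mol, 0.4 kcal/mol from the 18.3 kcal/mol at B3LYP-D3(BJ)/def2-TZVP: within that allowance; taken as it is, the barrier at B3LYP-D3(BJ)/def2-SVP misses that at B3LYP-D3(BJ)/def2-TZVP by 2.3 kcal/mol; this step is itself among the 176 steps counted.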